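Two groups stand at the ends of the chain in `Cl[C:1](=[CH:7]/[CH:4]=[CH2:6])/[CH:9]=[CH:11]\[CH3:10]>>Cl[C:1](/[CH:7]=[CH:4]\[CH3:6])=[CH:9]/[CH:11]=[CH2:10]`: a methyl group, C10 with H10 among its three hydrogens, bonded to C11, and a methylene end, C6, bonded to C4. C11 and C4 each bear one hydrogen and no other substituent.

The step drawn here, read from left to right, is a [1,7]-sigmatropic hydrogen shift.

The reactant is an open-chain triene of seven carbons, linked in the sequence C6, C4, C7, C1, C9, C11, C10. Its double bonds are C4-C6, C1-C7 and C11-C9, and its carbon-carbon single bonds are C7-C4, C9-C1 and C10-C11. The one heteroatom is a chlorine on C1, the fourth carbon from either end and three bonds from each reacting atom. C1 bears no hydrogen, while C7 and C9 bear one each. The carbon-chlorine bond stands outside the list of bonds that change.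

One bond to hydrogen forms and one breaks: H10-C6 forms and H10-C10 breaks. All six carbon-carbon bonds of the chain change their order. C10-C11 rises to a double bond, C9-C1 rises to a double bond, and C7-C4 rises to a double bond. C11-C9 drops to a single bond, C1-C7 drops to a single bond, and C4-C6 drops to a single bond.

The product has its methyl group at C6, which now bears the former H10, and its methylene end at C10. Written without labels, `C=C/C=C(Cl)\C=C/C` and `C=C/C=C(Cl)\C=C/C` are one and the same string, and the labels alone tell the two ends of the chain apart.

In this class one molecule passes through the saddle point; level, geometries and harmonic frequencies: B3LYP-D3(BJ)/def2-SVP, gas phase; both barriers count from the reactant at its lowest located minimum. Added here is the change in zero-point energy, the energy that a molecule's vibrations keep even at absolute zero. This reaction's barrier: 20.4 kcal/mol in electronic energy, 18.1 kcal/mol with zero-point energy; the correction is -2.3 kcal/mol. 333 reactions counted for the class: a median correction of -2.6 kcal/mol, four in five between -3.0 kcal/mol and -2.2 kcal/mol. What to try on a further reaction of the class: take off 2.6 kcal/mol, allow a margin of 0.4 kcal/mol; at least four cases in five stayed inside that. What the median correction gives here, 17.8 kcal/mol, misses the computed 18.1 kcal/mol by 0.3 kcal/mol: inside the margin.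

How often such an estimate holds was counted on some computed cases of the class; for further cases it may hold less often.

This step's electronic barrier is better taken from ωB97M-V/def2-TZVP, which on the same geometries gives 28.0 kcal/mol.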